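The forecaster could see the drawn structures, the list of bonds that change, the method and the medium; it could see no energy, no length and no bond order from the calculation. The reactant `C=[CH:1][CH:7](C)[NH:8][C:9](=O)[OH:3]` carries a carbamic acid group on N8, and N8 sits on C7, which also bears a methyl group and the vinyl carbon C1. The products are the imine `[H]/[N:8]=[CH:7]\C`, carbon dioxide `O=[C:9]=[O:3]` and ethylene `C=[CH2:1]`. Reading the two sides against each other, H3 leaves O3 and goes to C1: the bond O3-H3 breaks and the bond C1-H3 forms. The bond C7-C1 breaks, which sets the vinyl group free, and the bond N8-C9 breaks, which sets carbon dioxide free. The atoms H3, O3, C9, N8, C7 and C1 make up a ring of six atoms at the transition state.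

From this ring the forecaster reasoned toward a barrier. It reasoned that several sigma bonds lengthening in one transition state should make the fragmentation thermally demanding. The forecaster thought that the acid group would be a good donor of hydrogen and that carbon dioxide would be an excellent leaving unit, so the cost should come down relative to a purely hydrocarbon analogue. The methyl group on the imine carbon was expected to help as well. The forecaster judged that moving hydrogen from oxygen to an unpolarized alkene carbon would be the costly part.

On the geometry, the forecaster expected the breaking bonds to be stretched unevenly. The carbon-carbon bond to the vinyl group should be the most advanced, it reasoned, because ethylene would depart as the hydrogen arrives. The nitrogen-carbon bond of the carbamate was expected to trail somewhat, since the loss of carbon dioxide would follow the push from the nitrogen lone pair. With the new bond to hydrogen partly made and the breaking bonds moderately stretched, the forecaster pictured a transition state midway along the path.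

The calculation locates a saddle point with a single imaginary frequency of 964i cm-1, and the path runs in one stage. Its geometry shows C1-H3 at 1.25 Å and O3-H3 at 1.40 Å and N8-C9 at 1.48 Å and C7-C1 at 2.04 Å at the transition state. For reference, the starting minimum has N8-C9 at 1.38 Å at the reactant end of the path and C7-C1 at 1.52 Å. How far each bond has changed needs a definition: the bond orders are of Wiberg's kind, in the IAO basis and the charges are IAO charges, at B3LYP-D3(BJ)/def2-SVP. On that scale C7-C1 has covered 58% of the way to its product bond order at the transition state, while N8-C9 has covered 23% of the way to its product bond order. The hydrogen transfer is described by two further values: C1-H3 has covered 59% of the way to its product bond order, and O3-H3 has covered 64% of the way to its product bond order. As for the sequence, along the path N8-C9 lags behind C7-C1, and along the path O3-H3 and C1-H3 change together. Over the whole ring, the four forming and breaking bonds have made 51% of their change in bond order on average at the transition state.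

The energies follow one convention: unless something else is named, an energy here is an electronic energy at M06-2X/def2-TZVP on geometries from B3LYP-D3(BJ)/def2-SVP in the gas phase, and a barrier is counted from the minimum at the reactant end of the path. The calculation gives a 62.1 kcal/mol barrier in electronic energy above the minimum at the reactant end of the path at M06-2X/def2-TZVP//B3LYP-D3(BJ)/def2-SVP in the gas phase. The products lie at a reaction energy of 16.5 kcal/mol in electronic energy between the minima at the two ends of the path at M06-2X/def2-TZVP//B3LYP-D3(BJ)/def2-SVP in the gas phase.

The verdicts can now be taken item by item. On the barrier: the blind forecast of 42.0 kcal/mol for the barrier in electronic energy above the minimum at the reactant end of the path at M06-2X/def2-TZVP//B3LYP-D3(BJ)/def2-SVP in the gas phase came out 20.1 kcal/mol too low. On the bond to the vinyl group: the blind forecast of 2.15 Å for C7-C1 at the transition state came out 0.11 Å too long, which counts as a hit. On the bond to carbon dioxide: the forecast of 1.85 Å for N8-C9 came out 0.37 Å too long. On the position of the saddle point: the blind forecast that the transition state would be central holds: the saddle point is central.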